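`CC(C)(C)[C:1]1=[C:4](C(F)(F)F)[N:3](C)[C:7](=[O:6])[C:2]1=O>>CC(C)(C)[C:1](=[C:2]=O)/[C:4](C(F)(F)F)=[N:3]/C.[C-:7]#[O+:6]`

`CC(=O)N(C)[C:1]1=[C:4](C(F)(F)F)[N:3](C)[C:7](=[O:6])[C:2]1=O>>CC(=O)N(C)[C:1](/[C:4](C(F)(F)F)=[N:3]/C)=[C:2]=O.[C-:7]#[O+:6]`

One class holds both reactions shown: taken from left to right as drawn, either one is a loss of carbon monoxide from a pyrrole-2,3-dione to an imidoylketene.

The single change between the two structures is the group on C1: a tert-butyl group in the tert-butyl member, an acetyl(methyl)amino group in the acetyl(methyl)amino member. The left-hand side of each reaction holds one molecule, built on a five-membered ring. The ring atoms, in sequence, are C1, C2, C7, N3 and C4. C2 and C7 are carbonyl carbons, with O6 on C7; N3 carries a methyl group and C4 a trifluoromethyl group. The right-hand side holds two molecules: carbon monoxide, made up of C7 and O6, and an open-chain imidoylketene with C2 as its ketene carbon and C4 as its imine carbon. In both reactions, N3-C7 and C7-C2 break, and C7 leaves the ring as part of carbon monoxide. C2-C1 rises to a double bond, N3-C4 rises to a double bond, C1-C4 drops to a single bond, and C7-O6 rises to a triple bond. The changed group stands on C1 on both sides: on a ring carbon at the left, and on the carbon between C2 and C4 at the right. It therefore sits on an atom of C2-C1 and C1-C4. C2, an atom of the broken C7-C2, is next to that position; N3 and C7 lie further off.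

Only the kind of energy changes; level and medium stay B3LYP-D3(BJ)/def2-SVP and the gas phase; a reaction energy is, for both members, the difference between the separate, relaxed molecules of the two sides, left-hand side subtracted from right-hand side; lower means more negative or less positive, and a lower member is named only where the two differ by more than 1.0 kcal/mol; neither kind of energy has structures of its own: structures and harmonic frequencies are those of B3LYP-D3(BJ)/def2-SVP; the zero-point-corrected energy of a molecule is its electronic energy together with what its harmonic vibrations hold at absolute zero.

For the reaction energy in electronic energy the calculation returns 34.6 kcal/mol for the tert-butyl member and 39.7 kcal/mol for the acetyl(methyl)amino member; the two differ by 5.1 kcal/mol, with the tert-butyl member the lower.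

Taken in the zero-point-corrected energy, the reaction energy is 29.6 kcal/mol in the tert-butyl member's case and 34.9 kcal/mol in the acetyl(methyl)amino member's, so that the tert-butyl member lies 5.3 kcal/mol lower.

Subtracting the tert-butyl member's reaction energy from the acetyl(methyl)amino member's gives the energy of a formal exchange: the acetyl(methyl)amino member's reaction forwards, the tert-butyl member's backwards.

On going from electronic energy to the zero-point-corrected energy the reaction energy of the tert-butyl member shifts by -5.0 kcal/mol, the one of the acetyl(methyl)amino member by -4.8 kcal/mol; the difference was +5.1 kcal/mol and becomes +5.3 kcal/mol: a change of 0.2 kcal/mol.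

Within the class (202 counted pairs from 139 reactions), the median sizes are 4.8 kcal/mol for the shift of a reaction energy and 0.1 kcal/mol for the change of a difference; in eight pairs out of ten the change stays at 0.2 kcal/mol or less; for the 150 pairs that can be ranked in electronic energy, the ranking in the zero-point-corrected energy is the same in 149, reversed in none and too close to call in 1; this pair was itself counted.

For a pair of the class that was not counted, the difference in electronic energy is kept as the estimate in the zero-point-corrected energy, with 0.2 kcal/mol either way covering eight cases out of ten; the ranking is kept in 149 of 150 ranked pairs; for a single reaction energy the median shift is 4.8 kcal/mol, two times the difference's 0.1 kcal/mol or more; the 0.2 kcal/mol reflects how the differences scatter, not how accurate the harmonic treatment is.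

In this pair the difference changes by 0.2 kcal/mol, within the rule's 0.2 kcal/mol; the tert-butyl member stays the lower member, in electronic energy and in the zero-point-corrected energy.

How often such an estimate holds was counted on some computed cases of the class; for further cases it may hold less often.

The electronic reaction energies are better taken from ωB97M-V/def2-TZVP, which on the same geometries gives +24.1 kcal/mol for the tert-butyl member and +30.1 kcal/mol for the acetyl(methyl)amino member.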